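In `O=S(=O)(c1ccccc1)[CH:7]=[N+:1]=[N-:2].C[C:9]#[CH:6]>>C[C:9]1=[CH:6][N:2]=[N:1][C@@H:7]1S(=O)(=O)c1ccccc1`, two bonds have to be made, C7-C9 and N2-C6. Nothing has to break outright: C7-N1 drops to a single bond and C9-C6 drops to a double bond. C7 carries the phenylsulfonyl group, C9 carries the methyl group, and C6 carries a hydrogen. The new bonds close a ring of five atoms: C7, N1, N2, C6 and C9. As drawn, from left to right, this step is a 1,3-dipolar cycloaddition of a diazo compound to an alkyne.

How high is the saddle point between these structures? And what does "the barrier" mean when one saddle point can be quoted in several kinds of energy and from more than one zero?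

Which number comes first? Barriers are counted from the separated molecules; unless something else is named they are given in electronic energy, in the gas phase, at ωB97M-V/def2-TZVP//B3LYP-D3(BJ)/def2-SVP. The calculation gives a 19.6 kcal/mol barrier in electronic energy above the separated molecules at ωB97M-V/def2-TZVP//B3LYP-D3(BJ)/def2-SVP in the gas phase.

What happens once the vibrations enter? The computed step then has a 20.8 kcal/mol barrier in electronic energy with zero-point energy above the separated molecules at ωB97M-V/def2-TZVP//B3LYP-D3(BJ)/def2-SVP in the gas phase.

Where does the enthalpy stand? The enthalpy of activation is the difference in enthalpy between the saddle point and the reactants, the heat taken up in reaching that point at constant pressure. In this case the step shows a 20.1 kcal/mol barrier in enthalpy above the separated molecules at ωB97M-V/def2-TZVP//B3LYP-D3(BJ)/def2-SVP in the gas phase.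

Where does the free energy stand? The harmonic treatment yields a 32.6 kcal/mol barrier in free energy (harmonic, 1 atm) above the separated molecules at ωB97M-V/def2-TZVP//B3LYP-D3(BJ)/def2-SVP in the gas phase.

Does the handling of the low modes matter? Treated after Grimme, they give a 32.9 kcal/mol barrier in free energy (low modes after Grimme, 1 atm) above the separated molecules at ωB97M-V/def2-TZVP//B3LYP-D3(BJ)/def2-SVP in the gas phase.

What does the standard state do? At the molar standard state, the harmonic treatment brings a 30.7 kcal/mol barrier in free energy (harmonic, 1 M) above the separated molecules at ωB97M-V/def2-TZVP//B3LYP-D3(BJ)/def2-SVP in the gas phase. The low modes after Grimme, at that same state, bring a 31.1 kcal/mol barrier in free energy (low modes after Grimme, 1 M) above the separated molecules at ωB97M-V/def2-TZVP//B3LYP-D3(BJ)/def2-SVP in the gas phase.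

From where is the count taken? The computed path also has a 23.0 kcal/mol barrier in electronic energy above the complex of the two partners at ωB97M-V/def2-TZVP//B3LYP-D3(BJ)/def2-SVP in the gas phase. The free energy from that complex, with the low modes after Grimme at the molar standard state, comes out as a 24.7 kcal/mol barrier in free energy (low modes after Grimme, 1 M) above the complex of the two partners at ωB97M-V/def2-TZVP//B3LYP-D3(BJ)/def2-SVP in the gas phase.

How far apart do the two zeros lie? Counted from the complex of the two partners the barrier in electronic energy at B3LYP-D3(BJ)/def2-SVP in the gas phase is 5.8 kcal/mol higher than counted from the separated molecules. The depth of the complex is no sharp number here: in a double-zeta basis close partners borrow each other's basis functions, and that lowers both the complex and the transition state by a few kcal/mol against the separated molecules.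

Where does the step lead? The path ends in the ring `CC1=CN=N[C@@H]1S(=O)(=O)c1ccccc1`.

The step has a -51.8 kcal/mol reaction energy in electronic energy between the minima at the two ends of the path at ωB97M-V/def2-TZVP//B3LYP-D3(BJ)/def2-SVP in the gas phase.

The path shows a -51.5 kcal/mol reaction energy in electronic energy between the minima at the two ends of the path at B3LYP-D3(BJ)/def2-SVP in the gas phase.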